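`COC[C:5]1=[CH:6][C:2](=O)[C@@H:3]1[Si](C)(C)C>>COC/[C:5]([CH:6]=[C:2]=O)=[CH:3]\[Si](C)(C)C`

`C[Si](C)(C)[C@H:3]1[C:2](=O)[CH:6]=[C:5]1c1ncco1>>C[Si](C)(C)/[CH:3]=[C:5](\c1ncco1)[CH:6]=[C:2]=O`

The two reactions drawn here belong to one class: read from left to right, each is an electrocyclic ring opening of a cyclobutenone to a vinylketene.

The methoxymethyl member and the oxazol-2-yl member share one core: a ring of four carbons, C2, C3, C5 and C6. C2 carries the carbonyl oxygen, C3 carries a hydrogen and a trimethylsilyl group, C6 carries a hydrogen, and C6-C5 is the double bond of the ring. In both reactions C2-C3 breaks, and no new bond forms between atoms that stand apart in the reactant. C2-C6 rises to a double bond, C5-C3 rises to a double bond, and C6-C5 drops to a single bond. The one group that is changed sits on C5. In the methoxymethyl member it is a methylene carbon bearing a methoxy group; in the oxazol-2-yl member it is a five-membered ring with one nitrogen and one oxygen, attached through the ring carbon between them. C5 is an end of neither side of the breaking bond; it stands next to C3, which is one end of that bond. Each product is an open chain: C6, C2 and the oxygen make up the ketene unit, and C5-C3 is the vinyl double bond, with the trimethylsilyl group on C3 and the changed group on C5.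

Either member's barrier starts from the reactant at its lowest located minimum; each structure is optimised at B3LYP-D3(BJ)/def2-SVP, and the harmonic frequencies are computed on it at the same level; all barriers here come from one level, B3LYP-D3(BJ)/def2-SVP, in the gas phase; two barriers that lie 1.0 kcal/mol or less apart count as too close to call; the zero-point-corrected energy is the electronic energy plus the zero-point energy of the harmonic vibrations. The barriers in electronic energy are 26.0 kcal/mol for the methoxymethyl member and 24.9 kcal/mol for the oxazol-2-yl member: the oxazol-2-yl member has the lower one, by 1.1 kcal/mol. In the zero-point-corrected energy one finds a barrier of 24.4 kcal/mol for the methoxymethyl member and of 23.3 kcal/mol for the oxazol-2-yl member; between the two lies a gap of 1.1 kcal/mol, the oxazol-2-yl member being the lower. With the change of the kind of energy the methoxymethyl member's barrier moves by -1.6 kcal/mol and the oxazol-2-yl member's by -1.6 kcal/mol: taken as the oxazol-2-yl member's barrier less the methoxymethyl member's, the gap is -1.1 kcal/mol before the change and after, no move to the tenth. Over 350 counted pairs, made of 307 reactions of this class, by size, the median move is 1.7 kcal/mol for a barrier and 0.1 kcal/mol for a gap, and eight gaps of ten move by 0.2 kcal/mol or less; where the gap is called in electronic energy, in 237 pairs, the order holds in the zero-point-corrected energy in 230, turns in none and is too close to call in 7; the count holds this pair too. With a further pair of the class in view, the estimate of the gap in the zero-point-corrected energy is the gap in electronic energy, to within 0.2 kcal/mol in eight cases of ten; against a gap's 0.1 kcal/mol, a barrier's own median move is 1.7 kcal/mol: twice as much or more; these numbers leave aside how near the harmonic treatment comes to the truth. With 0.0 kcal/mol, the move of this pair's gap lies within the 0.2 kcal/mol that eight of ten keep; the oxazol-2-yl member has the lower barrier in electronic energy and in the zero-point-corrected energy alike: the order holds.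

How often such an estimate holds was counted on some computed cases of the class; for further cases it may hold less often.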